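`[CH2:9]=[CH2:5].[H]/N=C/[C:4](=O)[CH2:3]C`

Which bonds have to be made and broken here, among C3, C4, C5 and C9? You read them off the reaction as drawn: `[CH2:9]=[CH2:5].[H]/N=C/[C:4](=O)[CH2:3]C>>[H]/N=C/[C:4](=O)[CH2:5][CH2:9][CH2:3]C`. A class means here the same pattern of bonds that form, break or change their order, between the same elements; its members are steps of two public data sets, computed anew.

What are the two molecules? The small one is ethylene: C9 and C5 are joined by a double bond, and each of these carbons bears two hydrogens and nothing else. Its partner is a ketone with an imine group beside the carbonyl, and you should draw it out for yourself. C4 is the carbonyl carbon. It carries its oxygen through a double bond, and it has two carbon neighbours. One neighbour is the imine carbon, which bears one hydrogen and is doubly bonded to a nitrogen that also bears one hydrogen. The other neighbour is C3, a methylene carbon that carries a methyl group.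

Now, what has to change? Two bonds form, C5-C4 and C9-C3. One bond breaks, C3-C4. And C5-C9 drops to a single bond. So the two carbons of ethylene are inserted between C4 and C3. How many atoms take part in the reacting core? Four: at the saddle point C3, C4, C5 and C9 form a ring of four atoms. The oxygen on C4, the imine group and the methyl group on C3 keep the bonds they have as drawn.

What is new in the product? C4 now bears the methylene carbon C5, and C3 now bears the methylene carbon C9. The open carbon chain counts six atoms, two of them from ethylene.

Counted from the separated molecules: electronic energies, gas phase, geometries from B3LYP-D3(BJ)/def2-SVP throughout. From B3LYP/def2-SVP to B3LYP-D3(BJ)/def2-SVP this step's barrier goes from 72.8 kcal/mol to 66.1 kcal/mol: by -6.7 kcal/mol. Its class, 189 steps computed alike, has a median of -7.1 kcal/mol for that change, with eight of ten from -8.6 kcal/mol to -5.6 kcal/mol: this step lies inside that span. What to allow for on a next step of this class computed alike: 1.5 kcal/mol around the barrier at B3LYP/def2-SVP with the class's median added, as in eight of ten or more of these steps. For this step the sum is 65.7 kcal/mol and the barrier at B3LYP-D3(BJ)/def2-SVP 66.1 kcal/mol: 0.4 kcal/mol apart, within the allowance; with nothing added the two barriers lie 6.7 kcal/mol apart; this step is one of the 189 steps counted.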